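Let's put the two reactions on the board and read them before we touch any energy. One is `CO[c:7]1[cH:5][cH:3]o[cH:4]1.Fc1cc(F)cc([CH:8]=[O:1])c1>>CO[C:7]1=[CH:5][C@H:3]2O[C@@H:4]1[C@H:8](c1cc(F)cc(F)c1)[O:1]2`, and the other is `CO[c:7]1[cH:5][cH:3]o[cH:4]1.FC(F)[CH:8]=[O:1]>>CO[C:7]1=[CH:5][C@@H:3]2O[C@H:4]1[C@@H:8](C(F)F)[O:1]2`. Both share the furan `CO[c:7]1[cH:5][cH:3]o[cH:4]1`, a five-membered ring whose oxygen stands between C3 and C4. The methoxy group sits on C7, right next to C4. The aldehyde partners are `[O:1]=[CH:8]c1cc(F)cc(F)c1` and `[O:1]=[CH:8]C(F)F`, and each brings its carbonyl, C8-O1. Two bonds form in each reaction, C4-C8 and C3-O1. As drawn, C8-O1, C4-C7 and C5-C3 each drop to a single bond, while C7-C5 rises to a double bond. The one change is the group on C8: 3,5-difluorophenyl in one member, difluoromethyl in the other. That group sits directly on an atom that gains a bond.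

From these structures one would expect the barrier to depend on how readily C8 can be attacked. The forecaster reasoned that the difluoromethyl group would pull electron density straight from C8. It thought the fluorines of the aryl group would act from further away, through the ring. The forecaster argued that the aryl ring would also stabilize the aldehyde by conjugation, and that this conjugation would be partly lost on the way to the transition state. The forecaster concluded that the difluoromethyl member would have the lower barrier, and it guessed a size for the gap between the two.

Unless the sentence names something else, read every energy as electronic energy at ωB97M-V/def2-TZVP on geometries from B3LYP-D3(BJ)/def2-SVP in the gas phase and every barrier as measured from the separated molecules. Each member's transition state is the exo one; the endo paths are not compared here. Turning to the two barriers, the blind forecast that the difluoromethyl member would have the lower barrier holds: the barrier in electronic energy above the separated molecules at ωB97M-V/def2-TZVP//B3LYP-D3(BJ)/def2-SVP in the gas phase for the 3,5-difluorophenyl member, 18.2 kcal/mol, is higher than that for the difluoromethyl member, 11.8 kcal/mol. The blind forecast of 3.0 kcal/mol for the gap by which the difluoromethyl member would lie below the other, both barriers taken in electronic energy above the separated molecules at ωB97M-V/def2-TZVP//B3LYP-D3(BJ)/def2-SVP in the gas phase, came out 3.4 kcal/mol too small. Going from one member to the other in the calculation, the barrier in electronic energy above the separated molecules at ωB97M-V/def2-TZVP//B3LYP-D3(BJ)/def2-SVP in the gas phase of the 3,5-difluorophenyl member lies 6.4 kcal/mol above that of the difluoromethyl member.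

Now let's look at each transition state, one bond at a time. The varied group sits on C8, and the new bond at C8 is C4-C8. C4-C8 at the transition state of the difluoromethyl member, 1.81 Å, is shorter than that bond at the transition state of the 3,5-difluorophenyl member, 1.85 Å. Across the ring, the other new bond joins C3 to O1. C3-O1 at the transition state of the difluoromethyl member, 2.15 Å, is longer than that bond at the transition state of the 3,5-difluorophenyl member, 2.03 Å.

Next we ask how far each bond has come, and here by bond order is meant the Wiberg bond order in the IAO basis, at B3LYP-D3(BJ)/def2-SVP. C4-C8 is further along than C3-O1 at the transition state of the difluoromethyl member, and at the transition state of the 3,5-difluorophenyl member, C3-O1 is less advanced than C4-C8. Taking the pair of bonds at once, the mean share of their change in bond order that the two forming bonds have made at the transition state of the difluoromethyl member, 49%, and that at the transition state of the 3,5-difluorophenyl member, 53%, are about the same. How evenly do the two bonds change? The synchronicity at the transition state of the 3,5-difluorophenyl member, 0.76, is larger than that at the transition state of the difluoromethyl member, 0.67. And where on the path do we stand? The transition state is central in both members.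

Where does each step end? The reaction energy in electronic energy between the separate, relaxed molecules of the two sides at ωB97M-V/def2-TZVP//B3LYP-D3(BJ)/def2-SVP in the gas phase for the difluoromethyl member, -11.4 kcal/mol, is lower than that for the 3,5-difluorophenyl member, -3.3 kcal/mol. Before we leave the energies, the barrier in electronic energy above the separated molecules at B3LYP-D3(BJ)/def2-SVP in the gas phase for the 3,5-difluorophenyl member, 18.1 kcal/mol, is higher than that for the difluoromethyl member, 9.4 kcal/mol.

Does the lower barrier go with the longer or the shorter C3-O1 distance at the transition state?

In this pair the lower barrier in electronic energy above the separated molecules at ωB97M-V/def2-TZVP//B3LYP-D3(BJ)/def2-SVP in the gas phase goes with the longer C3-O1 distance at the transition state.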